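`Cl[C:4]([CH:2]=[CH2:1])=[CH2:3].O=C1OC[CH:6]=[CH:8]1`

Let us start with the bonds. C1-C6 forms and C3-C8 forms; these are the two new carbon-carbon bonds. Within the diene, C1-C2 drops to a single bond, C4-C3 drops to a single bond, and C2-C4 rises to a double bond. In the other partner, C6-C8 drops to a single bond.

Now we draw the molecules. The diene is `Cl[C:4]([CH:2]=[CH2:1])=[CH2:3]`, with chlorine on C4 and the methylene ends C1 and C3. Its partner is `O=C1OC[CH:6]=[CH:8]1`, a ring lactone in which C8 is joined to the carbonyl carbon and C6 to the methylene group next to the ring oxygen. The product is `O=C1OC[C@H:6]2[CH2:1][CH:2]=[C:4](Cl)[CH2:3][C@@H:8]12`, where C6 and C8 are shared by the lactone ring and the new carbocycle. At the saddle point the reacting atoms form a ring of six atoms, and the arrangement is exo.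

The saddle point and the minima on both sides are optimised at B3LYP-D3(BJ)/def2-SVP in the gas phase. Every other level we write on the board is a single point on those structures. What do we want to learn? How high is the barrier at the level of the geometries? What does the dispersion term do to it? And what does each change of level do to the number?

We need a convention: unless something else is named, an energy here is an electronic energy at B3LYP-D3(BJ)/def2-SVP in the gas phase, and a barrier is counted from the separated molecules.

We take the dispersion term as our opening item: at B3LYP-D3(BJ)/def2-SVP, in electronic energy, the D3(BJ) dispersion term lowers the barrier, counted from the separated molecules, by 9.3 kcal/mol.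

Next we change the method and keep a basis set of double-zeta type. In the calculation, going from B3LYP-D3(BJ)/def2-SVP to M06-2X/6-31G(d)//B3LYP-D3(BJ)/def2-SVP, in electronic energy in the gas phase, raises the barrier, counted from the separated molecules, by 2.0 kcal/mol.

Then comes the triple-zeta basis set with that same method, and here going from B3LYP-D3(BJ)/def2-SVP to M06-2X/def2-TZVP//B3LYP-D3(BJ)/def2-SVP, in electronic energy in the gas phase, raises the barrier, counted from the separated molecules, by 5.6 kcal/mol.

With the shifts on the board, we write the barriers themselves beside them, in the same order of levels: keeping the structures of the saddle point and of the minima on both sides as B3LYP-D3(BJ)/def2-SVP gave them, the barrier in electronic energy above the separated molecules in the gas phase is 14.7 kcal/mol at B3LYP-D3(BJ)/def2-SVP, 23.9 kcal/mol at B3LYP/def2-SVP, 16.6 kcal/mol at M06-2X/6-31G(d) and 20.2 kcal/mol at M06-2X/def2-TZVP.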